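What has to happen to the bonds in `COC(=O)[C:4]#[N+:9][S-:8].CC[C:1]#[C:7]C(=O)OC>>CC[c:1]1[c:4](C(=O)OC)[n:9][s:8][c:7]1C(=O)OC`, and how high is the barrier of this step?

As drawn, from left to right, this step is a 1,3-dipolar cycloaddition of a nitrile sulfide to an alkyne.

Two bonds have to be made, C4-C1 and S8-C7, and neither is present on the left. No bond has to break outright. C4-N9 and C1-C7 stay in place and change in bond order.

Take the molecules one at a time. The nitrile sulfide is `COC(=O)[C:4]#[N+:9][S-:8]`. C4 carries a methyl ester group and is joined to N9 by a triple bond. N9 bears a formal positive charge. S8, the end of the chain, is bonded to N9 alone and bears a formal negative charge.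

The alkyne is `CC[C:1]#[C:7]C(=O)OC`. Its triple bond is C1-C7. C1 carries an ethyl group, and C7 carries a methyl ester group.

The pairing as drawn joins C4 to C1, the carbon with the ethyl group, and S8 to C7, the carbon with the ester group. The chain of C4, N9 and S8 from one molecule and the pair C1 and C7 from the other supply all the atoms of the new ring.

The product is `CC[c:1]1[c:4](C(=O)OC)[n:9][s:8][c:7]1C(=O)OC`, with a five-membered ring closed by the new bonds C4-C1 and S8-C7. Written with localised bonds, C4-N9 and C1-C7 are double bonds in it. C1 still bears its ethyl group, C4 and C7 each bear an ester group, and N9 and S8 carry no formal charge.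

Electronic energies in the gas phase, barriers from the separated molecules; both levels on geometries from B3LYP-D3(BJ)/def2-SVP.

This step's barrier is 13.7 kcal/mol at B3LYP/def2-SVP and 5.4 kcal/mol at B3LYP-D3(BJ)/def2-SVP: it moves by -8.3 kcal/mol.

The class's own record, 322 steps computed alike: a median move of -8.1 kcal/mol, eight of ten from -10.0 kcal/mol to -6.3 kcal/mol: this step lies inside that span.

For a next step of this class computed alike: add the class's median to the barrier at B3LYP/def2-SVP and allow for 1.9 kcal/mol: in eight of ten or more of these steps the sum lay that near the barrier at B3LYP-D3(BJ)/def2-SVP.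

For this step too the sum came within the allowance: 5.6 kcal/mol, 0.2 kcal/mol from its barrier at B3LYP-D3(BJ)/def2-SVP; with nothing added the two barriers lie 8.3 kcal/mol apart; this step is itself among the 322 steps counted.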